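Start with what sits on the reacting atoms in the reaction as drawn, `[CH2:1]=[N+:5]=[N-:2].O=C1C=CC(=O)N1C[CH:9]=[CH2:4]>>O=C1C=CC(=O)N1C[C@H:9]1[CH2:1][N:5]=[N:2][CH2:4]1`. On the left stands a diazo compound with nothing on its carbon but hydrogen: C1 carries two hydrogens and is double-bonded to N5, which bears the formal plus charge, while the terminal N2 bears the formal minus charge. What about the other molecule? Its alkene end has C4, a bare methylene, double-bonded to C9, which carries one hydrogen and a methylene link. That link runs to the nitrogen of an imide ring of five atoms, with two carbonyl groups and a carbon-carbon double bond of its own. So you have two carbon-carbon double bonds in that molecule, and you must ask which one reacts. The labels tell you: the marked carbons are those of the allyl arm, and the double bond of the imide ring stands unchanged in the product.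

Which end of the diazo unit goes to which alkene carbon? Read the product: C1 is bonded to C9, and N2 is bonded to C4. The carbon with the arm therefore ends up beside the old diazo carbon, and the bare methylene ends up on nitrogen. You can walk around the new ring of five atoms: C9, C1, N5, N2, C4, and back to C9. The formal charges are gone, and the product is drawn neutral, with a double bond between N5 and N2. Two bonds form in the same step, and at the transition state the reacting atoms form a ring of five atoms. How high is the pass on the way to that ring?

Each number in a solvent rests on single points at the gas-phase geometries, in electronic energy at B3LYP-D3(BJ)/def2-SVP, and is set against the gas phase; the barrier is counted from the complex of the two partners; up to 0.5 kcal/mol counts as about the same. For the step as drawn, the calculation gives a barrier of 16.8 kcal/mol in the gas phase. With the conductor-like model, acetonitrile raises the barrier by 0.3 kcal/mol; toluene raises it by 0.2 kcal/mol: both count as about the same as in the gas phase. With SMD, acetonitrile raises the barrier by 0.2 kcal/mol; toluene raises it by 0.1 kcal/mol: both count as about the same as in the gas phase. For each solvent the two continuum models, the conductor-like one and SMD, give barriers within 0.5 kcal/mol of each other. The imide ring lies outside the ring of reacting atoms, one methylene away from C9. The charges are IAO charges. The labelled atoms are the carbon C1 and the nitrogens N5 and N2 of the diazo compound, along with the alkene carbons C9 and C4 of the allyl arm; C1-C9 and N2-C4 form, while C1-N5 and C9-C4 each drop to a single bond. Signs aside, the labelled atoms bear 0.24 e less charge at the transition state than at the reactant end of the path. Take 100 steps computed alike whose labelled atoms bear over 0.10 e less charge, signs aside, at the transition state: acetonitrile in the conductor-like model lowers the barrier in 31 of them, leaves it about the same in 36 and raises it in 33; this step is among the 36 with about the same barrier; in SMD acetonitrile leaves this step's barrier about the same.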